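In `C/[N:1]=[CH:3]/[CH-:5][N+:4]#[C:9]c1ccncc1>>C[n:1]1[cH:3][cH:5][n:4][c:9]1-c1ccncc1`, the bond that has to be made is C9-N1, and no bond between labelled atoms has to be broken. The step drawn here, read from left to right, is a ring closure of a C-imidoyl nitrile ylide to an imidazole. The reactant is an open chain, neutral overall, that carries a formal negative charge on C5 and a formal positive charge on N4. N1 and C9 stand at the two ends of this chain, so the new bond C9-N1 closes a ring. N1 bears a methyl group, and C9 bears a pyridine ring, joined through the carbon opposite the pyridine nitrogen. In the reactant, C3-N1 is drawn as a double bond, C5-C3 as a single bond and C9-N4 as a triple bond. On the product side, C3-N1 drops to a single bond, C5-C3 rises to a double bond and C9-N4 drops to a double bond. The product shows no formal charge on C5, on N4 or on any other atom. The product is an imidazole whose ring has five members, three carbons and two nitrogens, with the methyl group on one ring nitrogen and the pyridine ring on the carbon between the two nitrogens. Each reaction energy is the difference between the reactant and the product, each at its lowest located minimum: what the product side has, less what the reactant side has; the class is one in which one molecule becomes another; geometries, harmonic frequencies and energies are all computed at B3LYP-D3(BJ)/def2-SVP in the gas phase; free energies are for ideal gases at 298.15 K, each species at 1 atm; the entropy term of a correction is minus that temperature times the change of entropy, so a loss of entropy gives it a plus sign. The electronic reaction energy of this step, -58.8 kcal/mol, becomes -53.3 kcal/mol in free energy: the correction amounts to +5.5 kcal/mol. This correction is made of +2.2 kcal/mol in zero-point energy and thermal enthalpy and +3.3 kcal/mol in the entropy term. Across all classes, over 17,607 computed steps in which one molecule becomes another (none larger than 26 non-hydrogen atoms), the corrections centre on a median of +0.1 kcal/mol, with four in five between -1.6 kcal/mol and +3.1 kcal/mol; for a step whose class is not counted, that gives the rule by the count of molecules: the electronic reaction energy as it stands, margin 3.0 kcal/mol. Within the class, over 77 counted steps, the correction has its median at +4.9 kcal/mol; +3.8 kcal/mol to +5.8 kcal/mol holds four of five; this step lies inside that range. For a further step of the class: add 4.9 kcal/mol to its electronic reaction energy to obtain the one in free energy; margin 1.1 kcal/mol, and at least four in five of the counted corrections lie that near the median; such a margin covers the correction alone and says nothing of how accurate either reaction energy is. On this step the rule by the count of molecules adds nothing: -58.8 kcal/mol against -53.3 kcal/mol computed, 5.5 kcal/mol apart, outside the count's margin of 3.0 kcal/mol. The class's rule, worked likewise: -58.8 kcal/mol plus 4.9 kcal/mol gives -53.9 kcal/mol, and that lies 0.6 kcal/mol from the computed -53.3 kcal/mol, inside the class's margin of 1.1 kcal/mol; here the class's rule comes nearer. On the same geometries the more reliable ωB97M-V/def2-TZVP gives this step an electronic reaction energy of -66.6 kcal/mol.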